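`CO[C:5]1=[CH:6][CH:1]=[CH:9][CH2:3][S:8](=O)(=O)[CH2:10]1>>CO[C:5](/[CH:6]=[CH:1]\[CH:9]=[CH2:3])=[CH2:10].O=[S:8]=O`

`O=[S:8]1(=O)[CH2:3][CH:9]=[CH:1][CH:6]=[C:5](c2c(F)c(F)c(F)c(F)c2F)[CH2:10]1>>O=[S:8]=O.Fc1c(F)c(F)c([C:5](/[CH:6]=[CH:1]\[CH:9]=[CH2:3])=[CH2:10])c(F)c1F`

The two reactions shown share their class: either one, taken from left to right as drawn, is a cheletropic loss of sulfur dioxide from a 2,7-dihydrothiepine 1,1-dioxide to a hexa-1,3,5-triene whose middle double bond is cis along the chain.

In both reactions the left-hand side is one molecule, a seven-membered ring of six carbon atoms and one sulfur atom, and the right-hand side is two molecules, an open carbon chain and sulfur dioxide. On the left-hand side S8 stands between the methylene carbons C3 and C10, and the ring carries double bonds at C5-C6 and C1-C9. The bonds that are gone on the right-hand side are C3-S8 and C10-S8: each breaks, and S8 keeps its two oxygen atoms as sulfur dioxide. The six carbon atoms remain one chain, running from C10 through C5, C6, C1 and C9 to C3. Along it, C5-C10, C1-C6 and C3-C9 each rises to a double bond, while C6-C5 and C9-C1 each drops to a single bond.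

The one group that is changed stands on C5: a methoxy group, bound through its oxygen atom, in the methoxy member, and a pentafluorophenyl group, bound through a ring carbon, in the pentafluorophenyl member. On the left-hand side C5 is itself an atom whose bonds change. It is directly bonded to C10, which holds one of the two breaking bonds, and four bonds along the carbon chain separate it from C3. On the right-hand side the group stands on the same atom, now an inner carbon of the chain, with the methylene end C10 on one side and C6 on the other.

Reactants and products keep their gas-phase structures, and the solvent model is applied to these in a single-point calculation; one definition serves both members: right-hand side less left-hand side, taken between the separate, relaxed molecules of the two sides; lower means further towards the negative; at 1.0 kcal/mol or less apart, two reaction energies are too close to call; the four reaction energies are electronic energies, computed at B3LYP-D3(BJ)/def2-SVP.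

In the gas phase, 12.8 kcal/mol is computed as the reaction energy of the methoxy member, 15.0 kcal/mol as that of the pentafluorophenyl member: the methoxy member is lower in reaction energy by 2.2 kcal/mol.

The reaction energies in a conductor-like polarizable continuum model of acetonitrile are 15.8 kcal/mol (the methoxy member) and 17.2 kcal/mol (the pentafluorophenyl member), so that the methoxy member lies 1.4 kcal/mol lower.

Subtracting the methoxy member's reaction energy from the pentafluorophenyl member's gives the energy of a formal exchange: the pentafluorophenyl member's reaction forwards, the methoxy member's backwards.

The shifts from the gas phase to the conductor-like model of acetonitrile are +3.0 kcal/mol (the methoxy member) and +2.2 kcal/mol (the pentafluorophenyl member): the difference goes from +2.2 kcal/mol to +1.4 kcal/mol, a change of 0.8 kcal/mol.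

From 92 reactions of this class 128 pairs were formed and counted: 0.4 kcal/mol is the median size of a difference's change, 3.0 kcal/mol that of a reaction energy's shift; in eight pairs out of ten the change is 0.7 kcal/mol or less; a lower member can be named in the gas phase in 82 pairs: in the conductor-like model of acetonitrile the same member is lower in 70, the other in none, and the call is too close in 12; this pair is part of that count.

On a further pair from this class, take the difference as it stands in the gas phase and use that value in the conductor-like model of acetonitrile: eight pairs out of ten stay within 0.7 kcal/mol; in 70 of the 82 ranked pairs the lower member stays the same; the 0.4 kcal/mol of a difference compares with 3.0 kcal/mol for a reaction energy on its own: at least double; the accuracy of the continuum model is not what these counts test.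

Carried over unchanged, this pair's difference would be off by 0.8 kcal/mol, outside the 0.7 kcal/mol allowed; in the gas phase as in the conductor-like model of acetonitrile, the lower reaction energy belongs to the methoxy member.

How often such an estimate holds was counted on some computed cases of the class; for further cases it may hold less often.

The gas-phase reaction energies are better taken from ωB97M-V/def2-TZVP, which on the same geometries gives +21.4 kcal/mol for the methoxy member and +22.1 kcal/mol for the pentafluorophenyl member. By those values the two reaction energies are too close to rank. In acetonitrile, by the same solvent shifts as above, they become +24.4 kcal/mol for the methoxy member and +24.3 kcal/mol for the pentafluorophenyl member, so there the two reaction energies are too close to rank.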